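Start with what you can read off the drawing, the groups on and next to the reacting atoms: `C[C@H](CC#N)[c:5]1[n:7][s:9][c:8](=O)[o:1]1>>C[C@H](CC#N)[C:5]#[N+:7][S-:9].O=[C:8]=[O:1]`. The step drawn here, read from left to right, is a loss of carbon dioxide from a 1,3,4-oxathiazol-2-one to a nitrile sulfide. What do you see on the left? A five-membered ring with a side chain. Which atoms make up that ring? C5 is bonded to O1 and to N7, N7 to S9, S9 to C8, and C8 back to O1. C8 also carries a carbonyl oxygen outside the ring. C5 carries the side chain, and the atom joined to it is a stereocentre bearing a hydrogen, a methyl group and a methylene that ends in a cyano group. What stands on the right? Two separate molecules. One is the nitrile sulfide, an open chain in which N7, with a formal positive charge, stands between C5 and S9, and S9, at the end, has a formal negative charge. The other is carbon dioxide, with C8 between O1 and the former carbonyl oxygen. Which bonds are gone? C5-O1 breaks, and S9-C8 breaks. Which are new? No pair of atoms that was apart on the left is bonded on the right. C5-N7 is drawn as a triple bond, and C8-O1 rises to a double bond. Reaction energies are differences between the separate, relaxed molecules of the two sides; the comparison is of electronic energies in the gas phase; one set of geometries, optimised at B3LYP-D3(BJ)/def2-SVP, serves both levels. From M06-2X/def2-TZVP to ωB97M-V/def2-TZVP this step's reaction energy goes from 19.6 kcal/mol to 23.9 kcal/mol, a shift of +4.3 kcal/mol. For this class (261 counted steps), the shift has its median at +4.7 kcal/mol; +4.4 kcal/mol to +5.0 kcal/mol holds eight of ten; this step, one of those counted, lies under that span. As to a further step of the class, its reaction energy at M06-2X/def2-TZVP plus 4.7 kcal/mol stands for the one at ωB97M-V/def2-TZVP, usually to within 0.3 kcal/mol (how far that span reaches from its median); the margin tells how well the one level can stand in for the other in this class, not how accurate either is. Worked on this step, 19.6 kcal/mol plus 4.7 kcal/mol makes 24.3 kcal/mol; at ωB97M-V/def2-TZVP the calculation gives 23.9 kcal/mol; the difference, 0.4 kcal/mol, is outside the margin.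

How often such an estimate holds was counted on some computed cases of the class; for further cases it may hold less often.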